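Look at the step on the board: `Fc1cc(F)cc([C:5]#[C:4][CH2:6][B:1]2OCCO2)c1.[CH2:3]=[O:7]>>Fc1cc(F)cc([C:5](=[C:4]=[CH2:6])[CH2:3][O:7][B:1]2OCCO2)c1`. You need two new bonds, C5-C3 and B1-O7, and you must break one, C6-B1. In the same step, C5-C4 drops to a double bond, C4-C6 rises to a double bond, and O7-C3 drops to a single bond. The step drawn here, read from left to right, is a propargylboration of an aldehyde, in which the far end of the triple bond takes the carbonyl carbon over a ring of six. Partner A is `Fc1cc(F)cc([C:5]#[C:4][CH2:6][B:1]2OCCO2)c1`, which bears B1, C4, C5 and C6, and partner B is `[CH2:3]=[O:7]`, which bears C3 and O7.

What sits on the reacting atoms? C5 carries a phenyl ring with two fluorine atoms, C6 carries two hydrogens and the boron, B1 stands in a five-membered ring with two oxygen atoms, and C3 bears two hydrogens. That leaves you three questions. How long are the bonds at the saddle point? Which bond has come furthest there? And which partner hands electrons to the other?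

Take the geometry. Six atoms, B1, O7, C3, C5, C4 and C6, form the ring of the transition state, and the optimised structure has 2.18 Å for C5-C3 and 1.53 Å for B1-O7 and 1.76 Å for C6-B1 at the transition state. What is the motion across this saddle point? The structure has a single imaginary frequency of 244i cm-1, and of the stretching of the three forming and breaking bonds in the imaginary mode, C5-C3 makes up 78%.

Now to progress along the path. By bond order is meant the Wiberg bond order in the IAO basis, by charge the IAO charge, at B3LYP-D3(BJ)/def2-SVP. For the carbon end, C5-C3 has made 30% of its change in bond order at the transition state. At boron, B1-O7 has made 64% of its change in bond order, and C6-B1 has made 31% of its change in bond order. How do the three compare? Go through them pair by pair: at the transition state, C5-C3 is less advanced than B1-O7, and at the transition state, B1-O7 is further along than C6-B1. For the remaining pair, at the transition state, C6-B1 and C5-C3 are about equally far along. As for the path as a whole, the transition state is central, and the three forming and breaking bonds have made 42% of their change in bond order on average at the transition state.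

Now the electrons. Compare the frontier orbitals of the two partners: the gap from the HOMO of partner B to the LUMO of partner A at B3LYP-D3(BJ)/def2-SVP, 6.2 eV, is larger than the gap from the HOMO of partner A to the LUMO of partner B at B3LYP-D3(BJ)/def2-SVP, 5.2 eV. And where does the charge go at the saddle point? Partner B has given up 0.10 e of charge at the transition state, and partner A has taken up 0.10 e of charge at the transition state.

That brings you to the energy. Unless something else is named, an energy here is an electronic energy with zero-point energy at ωB97M-V/def2-TZVP on geometries from B3LYP-D3(BJ)/def2-SVP in the gas phase and a barrier is counted from the complex of the two partners. How high is the pass? You face a barrier that comes to 12.1 kcal/mol in electronic energy with zero-point energy above the complex of the two partners at ωB97M-V/def2-TZVP//B3LYP-D3(BJ)/def2-SVP in the gas phase. And where does the step end? The calculation places it at a -35.1 kcal/mol reaction energy in electronic energy with zero-point energy between the minima at the two ends of the path at ωB97M-V/def2-TZVP//B3LYP-D3(BJ)/def2-SVP in the gas phase.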